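Groups at the reacting atoms, as drawn in `COC(=O)[c:6]1c(=O)o[cH:7][cH:8][cH:5]1.O=C[CH:2]=[CH2:9]>>COC(=O)[C@:6]12C(=O)O[C@H:7]([CH:8]=[CH:5]1)[CH2:9][C@@H:2]2C=O`: C6 carries the methyl ester and is bonded to the ring carbonyl carbon, C7 carries one hydrogen and is bonded to the ring oxygen, C2 carries the formyl group, and C9 is a methylene end. As drawn, from left to right, this step is a Diels-Alder reaction of a 2-pyrone with an alkene.

On the left stand two molecules. The pyrone `COC(=O)[c:6]1[cH:5][cH:8][cH:7]oc1=O` is a six-membered lactone ring of five carbons and one oxygen. Going round from C6, the ring runs through the carbonyl carbon, the ring oxygen, C7, C8 and C5. In a Kekulé drawing its carbon-carbon double bonds are C6-C5 and C8-C7. The alkene `[CH2:9]=[CH:2]C=O` is acrolein, with its double bond between C2 and C9.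

On the right stands one molecule, the bridged bicyclic lactone `COC(=O)[C@:6]12[CH:5]=[CH:8][C@H:7]([CH2:9][C@@H:2]1C=O)OC2=O`. Two bonds form: C6-C2 joins the ester-bearing carbon to the formyl-bearing carbon, and C7-C9 joins the oxygen-bearing carbon to the methylene end. No pair of atoms bonded on the left comes apart on the right. C2-C9 drops to a single bond. C6-C5 drops to a single bond, C8-C7 drops to a single bond, and C5-C8 rises to a double bond. C6 and C7 are the bridgeheads, linked through C5 and C8, through the lactone carbonyl carbon and oxygen, and through C2 and C9. The product is drawn with defined stereocentres at C6, C7 and C2.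

The two levels differ in how the energy is computed, not in the structures: the geometries are those of B3LYP-D3(BJ)/def2-SVP; by reaction energy is meant the difference between the separate, relaxed molecules of the two sides; the comparison is of electronic energies in the gas phase. The reaction energy of this step is -24.6 kcal/mol at B3LYP-D3(BJ)/def2-SVP, -30.0 kcal/mol at ωB97M-V/def2-TZVP: the reaction energy shifts by -5.4 kcal/mol. Among the 317 steps counted for this class, the shift has its median at -5.2 kcal/mol; -6.4 kcal/mol to -4.2 kcal/mol holds eight of ten; this step, one of those counted, lies inside that span. Given a further step of the class, take 5.2 kcal/mol off its reaction energy at B3LYP-D3(BJ)/def2-SVP to estimate the one at ωB97M-V/def2-TZVP; 1.2 kcal/mol is the margin, that span's farthest reach from its median; the margin is on the shift between the two levels alone, not on how accurate either level is. Worked on this step, -24.6 kcal/mol less 5.2 kcal/mol makes -29.8 kcal/mol; at ωB97M-V/def2-TZVP the calculation gives -30.0 kcal/mol, a gap of 0.2 kcal/mol, inside the margin.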